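`N=[C:7]=[CH2:8].OC[CH2:3][NH2:4]`

What separates the two computed barriers of this step, how does the step stand among its class, and what allowance goes with a next step of the class? As drawn, a hydroxymethyl group sits on C3, next to the amino nitrogen N4, and an imine nitrogen sits on C7, next to the methylene end C8: `N=[C:7]=[CH2:8].OC[CH2:3][NH2:4]>>[H]/N=[CH:7]/[CH3:8].[H]/[N:4]=[CH:3]/CO`. The steps of one class all share one pattern of changing bonds between the same elements; in this step two carbon-hydrogen bonds form, a carbon-hydrogen bond breaks, a hydrogen-nitrogen bond breaks, a carbon-nitrogen single bond becomes a double bond and a carbon-carbon double bond becomes a single bond; the members are steps that start from two molecules, taken from a public data set and computed anew. For the class it counts which bonds change and which of them share an atom, nothing else in the molecules; no member has more than 10 non-hydrogen atoms. One molecule is ketenimine, `[CH2:8]=[C:7]=N`, a chain of three heavy atoms in which the methylene end C8 is double-bonded to C7, and C7 is double-bonded to a nitrogen carrying one hydrogen. The other is ethanolamine, `[NH2:4][CH2:3]CO`: C3 carries H3 and a second hydrogen beside N4 and the hydroxymethyl group, and N4 carries H4 and a second hydrogen. H3 passes from C3 to C7: C3-H3 breaks and C7-H3 forms. H4 passes from N4 to C8: N4-H4 breaks and C8-H4 forms. C3-N4 rises to a double bond and C8-C7 drops to a single bond. At the saddle point the reacting atoms C3, H3, C7, C8, H4 and N4 form a ring of six atoms. The products are two imines: C7 now bears the former H3 and the methyl carbon C8 in `[H]/N=C/C`, and N4 now bears one hydrogen in `[H]/N=C/CO`. Counted from the separated molecules: electronic energies, gas phase, geometries from B3LYP-D3(BJ)/def2-SVP throughout. Between B3LYP/def2-SVP and B3LYP-D3(BJ)/def2-SVP this step's barrier moves by -4.9 kcal/mol: from 45.0 kcal/mol to 40.1 kcal/mol. In its class, 62 steps computed alike, the same change comes to -5.6 kcal/mol in the median and to between -6.9 kcal/mol and -4.6 kcal/mol in eight of ten: this step lies inside that span. The barrier at B3LYP-D3(BJ)/def2-SVP of a next step computed alike is estimated by its barrier at B3LYP/def2-SVP with the class's median added, give or take 1.3 kcal/mol: in the class itself that held for eight of ten or more of the steps. Taken as it is, this step's barrier at B3LYP/def2-SVP misses the one at B3LYP-D3(BJ)/def2-SVP by 4.9 kcal/mol; adding the median gives 39.4 kcal/mol and leaves 0.7 kcal/mol: within the allowance. This step is one of the 62 steps counted.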